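Look at what sits around the reacting atoms in `C/[C:9](N)=[C:3](\C)[CH:8](C)[OH:4]`. C9 carries an amino group and a methyl group, and a double bond ties it to C3. C3 carries a methyl group of its own and is joined to C8. C8 holds the hydroxyl group through O4, along with a methyl group and one hydrogen. A synthetic chemist sees two things to work with here: an alcohol carbon that still has its hydrogen, and a carbon-carbon double bond with an amino group at its other end.

The calculation follows two paths from this one molecule. Path 1 moves the oxygen across the three-carbon unit: `C/[C:9](N)=[C:3](\C)[CH:8](C)[OH:4]>>C[C:9](N)([OH:4])/[C:3](C)=[CH:8]/C`. C8-O4 breaks and C9-O4 forms. C3-C9 drops to a single bond and C8-C3 rises to a double bond. In `C/C=C(\C)C(C)(N)O`, the amino group and the hydroxyl group share one carbon.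

Path 2 leaves the oxygen on its carbon and gives off dihydrogen: `C/C(N)=C(\C)[CH:8](C)[OH:4]>>C/C(N)=C(\C)[C:8](C)=[O:4].[H][H]`. Here the hydrogen on C8 is H8 and the hydrogen on O4 is H4. C8-H8 breaks, O4-H4 breaks and H4-H8 forms, while C8-O4 rises to a double bond. What remains is the ketone `CC(=O)/C(C)=C(/C)N`, with its amino-bearing double bond intact, beside `[H][H]`. On each path, the reacting atoms form a ring of four atoms at the transition state.

That leaves three plain questions. How far have the changing bonds come at each transition state? How high is each barrier from the shared starting molecule? And how do the products compare with that molecule?

The charges are IAO charges and the bond orders are of Wiberg's kind, in the IAO basis, at B3LYP-D3(BJ)/def2-SVP. Take path 1, where the oxygen changes carbons: the optimised structure has 2.32 Å for C9-O4 and 2.21 Å for C8-O4 at the transition state of path 1. On path 2, three bonds to hydrogen are in play, and the saddle point shows 1.23 Å for H4-H8 and 1.97 Å for C8-H8 and 1.12 Å for O4-H4 at the transition state of path 2.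

Now for the heights, counted from the same starting molecule on both paths. The level is ωB97M-V/def2-TZVP//B3LYP-D3(BJ)/def2-SVP in the gas phase and the energies are given in electronic energy, unless something else is named; a barrier is counted from the minimum at the reactant end of the path. From path 1 to path 2 the barrier in electronic energy above the minimum at the reactant end of the path at ωB97M-V/def2-TZVP//B3LYP-D3(BJ)/def2-SVP in the gas phase goes up by 18.4 kcal/mol, from 57.2 kcal/mol to 75.6 kcal/mol. Path 1 is favoured over path 2, of the paths computed.

What sets the two transition states apart? Start with their place along each path: the transition state is central in both paths. Then the bonds within each one. At the transition state of path 1, C8-O4 is further along than C9-O4. C8-H8 is further along than H4-H8 at the transition state of path 2, and at the transition state of path 2, O4-H4 is less advanced than C8-H8.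

C8 and O4 take part on both paths, so their charges can be set side by side. Path 1 has a charge of 0.02 e on C8 at the transition state of path 1 and a charge of -0.84 e on O4. Path 2 has a charge of 0.35 e on C8 at the transition state of path 2 and a charge of -0.57 e on O4.

Now the products against the starting molecule. The reaction energy in electronic energy between the minima at the two ends of the path at ωB97M-V/def2-TZVP//B3LYP-D3(BJ)/def2-SVP in the gas phase on path 2, 7.5 kcal/mol, is higher than that on path 1, -2.1 kcal/mol.

One last look at the two barriers. Path 1 has a barrier of 59.2 kcal/mol in electronic energy above the minimum at the reactant end of the path at B3LYP-D3(BJ)/def2-SVP in the gas phase on path 1. Path 2 has a barrier of 68.6 kcal/mol in electronic energy above the minimum at the reactant end of the path at B3LYP-D3(BJ)/def2-SVP in the gas phase on path 2.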